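The bonds to be made and unmade are read by comparing the two labelled sides of `C[C:5](C)=[N+:9]=[N-:7].CS/[CH:4]=[CH:1]/C>>CS[C@@H:4]1[N:7]=[N:9][C:5](C)(C)[C@H:1]1C`. As drawn, from left to right, this step is a 1,3-dipolar cycloaddition of a diazo compound to an alkene. Two bonds form: C5-C1 and N7-C4. The new bond C5-C1 joins the carbon end of the diazo compound to the alkene carbon that bears a methyl group, and the new bond N7-C4 joins the terminal nitrogen to the alkene carbon that bears sulfur. C5-N9, drawn double on the left, drops to a single bond, and C1-C4, the double bond of the alkene, drops to a single bond. The left side holds two separate molecules. One is the diazo compound `C[C:5](C)=[N+:9]=[N-:7]`, a chain of C5, N9 and N7 in which N9 bears the positive formal charge and N7 the negative one; C5 carries two methyl groups. The other is the alkene `CS/[CH:4]=[CH:1]/C`, where C4 carries a methylthio group and C1 a methyl group, and these two groups stand trans across C1-C4 as drawn. The right side holds one molecule, `CS[C@@H:4]1[N:7]=[N:9][C:5](C)(C)[C@H:1]1C`, a ring of five atoms in the sequence C4, N7, N9, C5, C1. Neither nitrogen in it bears a formal charge. C4 and C1 are stereocentres in that ring. Both reaction energies are taken between the separate, relaxed molecules of the two sides, the reactant side's energy being taken off the product side's; geometries, harmonic frequencies and energies are all computed at B3LYP-D3(BJ)/def2-SVP in the gas phase; the class is one in which two molecules become one; each species counts as an ideal gas at 1 atm, 298.15 K. This step has an electronic reaction energy of -34.8 kcal/mol; in free energy it stands at -15.6 kcal/mol: a correction of +19.2 kcal/mol. The entropy term alone comes to +15.9 kcal/mol: the product is one molecule where two moved and turned freely, and that motion is now vibration; zero-point energy and thermal enthalpy make up the other +3.3 kcal/mol of the correction. Taking every class together, over 22,021 computed steps in which two molecules become one, none larger than 28 non-hydrogen atoms, the correction has a median of +18.1 kcal/mol, and four in five lie between +16.1 kcal/mol and +19.7 kcal/mol; for a similar step of a class not counted here: add 18.1 kcal/mol to its electronic reaction energy; margin 2.0 kcal/mol. The margin is too narrow for some kinds of joining, though, whose correction is only about 15 kcal/mol. Within the class, over 719 counted steps, the correction has its median at +18.4 kcal/mol; +17.2 kcal/mol to +19.5 kcal/mol holds four of five; this step lies inside that range. Knowing the class sharpens the estimate: add 18.4 kcal/mol to the electronic reaction energy of a further step to reach the one in free energy, margin 1.2 kcal/mol, as far as that range reaches from the median; both margins are on the correction between the two kinds of energy, neither on the level's own error. Here the rule by the count of molecules yields -16.7 kcal/mol and the calculation -15.6 kcal/mol: a gap of 1.1 kcal/mol, inside that rule's margin of 2.0 kcal/mol. By the class's rule the estimate is -34.8 kcal/mol plus 18.4 kcal/mol, or -16.4 kcal/mol: a gap of 0.8 kcal/mol to the computed -15.6 kcal/mol, inside that rule's margin of 1.2 kcal/mol; the nearer estimate is the class's. B3LYP-D3(BJ)/def2-SVP puts this step's electronic reaction energy too high: on the same geometries ωB97M-V/def2-TZVP gives -42.3 kcal/mol.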